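Start with what sits at the reacting atoms in `[N-:5]=[N+:2]=[O:7].CC(=O)OC[C:8]1=[CH:9]CCC1>>CC(=O)OC[C@:8]12CCC[C@H:9]1[O:7][N:2]=[N:5]2`. C8 carries the methylene arm that ends in the acetate ester, plus a ring methylene, and has no hydrogen; C9, its partner across the double bond, carries one hydrogen and a ring methylene. Both alkene carbons are members of the five-membered carbocycle of `CC(=O)OC[C:8]1=[CH:9]CCC1`, and the ester group stands one methylene removed from C8. The other molecule, `[N-:5]=[N+:2]=[O:7]`, is a chain of three atoms with N2 in the middle: N5 at one end with a formal minus charge, N2 with a formal plus charge, O7 at the other end with no formal charge, and double bonds drawn to both ends. The step drawn here, read from left to right, is a 1,3-dipolar cycloaddition of nitrous oxide to an alkene. Two bonds form: O7-C9 joins the oxygen end of the chain to the hydrogen-bearing alkene carbon, and N5-C8 joins the nitrogen end to the carbon with the ester arm. C9-C8 drops to a single bond. O7-N2 drops to a single bond. N5-N2 is drawn as a double bond on both sides of the arrow, and the formal charges on N5 and N2 are gone in `CC(=O)OC[C@:8]12CCC[C@H:9]1[O:7][N:2]=[N:5]2`. What is new there is a five-membered ring of O7, N2, N5, C8 and C9, fused to the carbocycle along C8-C9. C8 now bears N5 and keeps the ester arm; C9 bears O7 and keeps its hydrogen. Both carbons are drawn with defined stereochemistry. The ester group and the three ring methylenes are drawn unchanged. On geometries from B3LYP-D3(BJ)/def2-SVP throughout: electronic energies in the gas phase, with barriers from the separated molecules. This step's barrier is 19.6 kcal/mol at B3LYP-D3(BJ)/def2-SVP and 25.5 kcal/mol at ωB97M-V/def2-TZVP: it moves by +5.9 kcal/mol. Of its class 76 steps are computed alike: for them that move has a median of +4.9 kcal/mol, and eight of ten lie between +3.8 kcal/mol and +5.8 kcal/mol: this step lies over the upper end of that span. The barrier at B3LYP-D3(BJ)/def2-SVP with the class's median added came within 1.1 kcal/mol of the barrier at ωB97M-V/def2-TZVP in eight of ten or more of these steps: allow for as much on a next step of the class. On this step itself 19.6 kcal/mol with the median added gives 24.5 kcal/mol, 1.0 kcal/mol from the 25.5 kcal/mol at ωB97M-V/def2-TZVP: within that allowance; that allowance is the span's longer side: a step can lie beyond the nearer end of the span and within the allowance; with nothing added the two barriers lie 5.9 kcal/mol apart; this step is one of the 76 steps counted.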